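Which bonds have to change in `C=C1[CH-:6][C@@H:9](O)[N@@+:8]1(C)O>>C=C(/[CH:6]=[CH:9]\O)[N:8](C)O`, and what barrier does the calculation give for this step?

The bonds at stake are N8-C9, which breaks, and C9-C6, which rises to a double bond. A carbon-nitrogen bond breaks and a carbon-carbon single bond becomes a double bond: this pattern the step shares with the other members of its class, steps that start from one molecule, all from a public data set, all recomputed alike. In the steps of one class the same bonds change and the same ones share an atom; the members have at most 10 non-hydrogen atoms.

The reactant is a neutral molecule overall, built on a four-membered ring of one nitrogen and three carbons. N8 is the ring nitrogen: it carries the formal positive charge, a methyl group and a hydroxyl group. Its ring neighbours are C9 and an unlabelled carbon that bears an exocyclic methylene. C9 bears a hydrogen and a hydroxyl group, and it is bonded to C6. C6 carries one hydrogen and the formal negative charge, and its other ring neighbour is the methylene-bearing carbon. Both N8 and C9 are drawn as stereocentres. The product is an open-chain diene with formal charges on none of its atoms: C9 is now an enol carbon joined to C6 by the new double bond, and N8 is the neutral nitrogen of a hydroxylamine, attached to the methylene-bearing carbon.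

Barriers from the minimum at the reactant end of the path, in electronic energy, in the gas phase, on geometries optimised at B3LYP-D3(BJ)/def2-SVP. +2.4 kcal/mol: by so much this step's barrier moves from B3LYP-D3(BJ)/def2-SVP, 8.4 kcal/mol, to ωB97M-V/def2-TZVP, 10.8 kcal/mol. Eight of ten of the 87 steps of its class computed alike show a move between +0.6 kcal/mol and +4.3 kcal/mol, with a median of +2.2 kcal/mol: this step lies inside that span. The rule to carry over to a next step of this class computed alike: barrier at B3LYP-D3(BJ)/def2-SVP plus the class's median gives the barrier at ωB97M-V/def2-TZVP, within 2.1 kcal/mol for eight of ten or more of the steps counted. This step's own barriers, 8.4 kcal/mol at B3LYP-D3(BJ)/def2-SVP and 10.8 kcal/mol at ωB97M-V/def2-TZVP, differ by 2.4 kcal/mol; the sum with the median, 10.6 kcal/mol, is 0.2 kcal/mol off, within the allowance. The 87 steps counted include this step.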